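Notes to self on the amine shift in `[CH2-:9]/[NH+:8]=[C:7](/N)[CH2:6][N:1](C)C`, written so I can redo the reasoning later.

The forecaster thought first of charge: it pictured a carbanion at C9 sitting next to a positively charged N8 and expected that arrangement to be high in energy. The forecaster reasoned that the product would cancel both formal charges and would leave a conjugated neutral molecule. It reasoned that this driving force should pull the saddle point toward the reactant side. Against that, the forecaster argued that shifts in which one carbon-nitrogen bond is made while another is given up should have both partial bonds at a like degree of completion, and it concluded that the saddle point would be central. On the barrier, the forecaster judged that attack of a carbanion on a neutral amine nitrogen should be unfavourable in itself. It also thought the lone pair on N1 would have to turn toward C9 while C6 would already be building its double bond to C7, and that this should cost something in the cyclic array of C9, N8, C7, C6 and N1. The forecaster expected a barrier of middling height from these two opposing pulls. For the geometry, the forecaster expected the new contact between C9 and N1 to be long. It expected the old link between N1 and C6 to be stretched beyond a normal single bond but still partly intact.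

What the drawing alone says, before any number. The labelled reaction is `C[N:1](C)[CH2:6]/[C:7](N)=[NH+:8]\[CH2-:9]>>C[N:1](C)[CH2:9][NH:8][C:7](N)=[CH2:6]`. N1 carries two methyl groups and is bonded to C6 in the reactant. C6 is bonded to C7, which bears an amino group and is double-bonded to N8, and N8 holds the methylene C9. In the product `[CH2:6]=[C:7](N)[NH:8][CH2:9][N:1](C)C` the dimethylamino nitrogen is bonded to C9. C9-N1 forms and N1-C6 breaks. C7-C6 rises to a double bond, C7-N8 drops to a single bond, and C6 ends as a terminal methylene.

Now the geometry of the optimised structures. For reference, the starting minimum has N1-C6 measuring 1.47 Å at the reactant end of the path, and the finished bond is C9-N1 measuring 1.45 Å at the product end of the path. The saddle point shows C9-N1 measuring 1.76 Å at the transition state. On that distance, the forecast of 2.15 Å for C9-N1 is 0.39 Å longer than the calculated value. The departing bond comes out as N1-C6 measuring 1.62 Å. The forecast of 1.85 Å for N1-C6 is 0.23 Å longer than the calculated value.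

How far along are the bonds electronically? A convention to fix before going on: by bond order is meant the Wiberg bond order in the IAO basis, by charge the IAO charge, at B3LYP-D3(BJ)/def2-SVP. In these terms C9-N1 has made 60% of its change in bond order at the transition state, while N1-C6 has made 22% of its change in bond order. By this measure the two bonds are less alike in their degree of completion than the forecaster expected, with C9-N1 ahead. The calculation also finds that the two forming and breaking bonds have made 41% of their change in bond order on average. Regarding where the saddle point sits on the path, the blind forecast that the transition state would be central holds: the saddle point is central.

Charges, reactant beside saddle point for each atom. The methylene carbon goes from C9 with a charge of -0.39 e at the reactant end of the path to C9 with a charge of -0.06 e at the transition state. The amine nitrogen goes from N1 with a charge of -0.24 e at the reactant end of the path to N1 with a charge of -0.07 e at the transition state.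

Energies come at the end of these notes. The convention for them: the level is ωB97M-V/def2-TZVP//B3LYP-D3(BJ)/def2-SVP in the gas phase and the energies are given in electronic energy, unless something else is named; a barrier is counted from the minimum at the reactant end of the path. Across the whole step the computed result is a reaction energy of -38.7 kcal/mol in electronic energy between the minima at the two ends of the path at ωB97M-V/def2-TZVP//B3LYP-D3(BJ)/def2-SVP in the gas phase. The geometry level by itself yields a 45.2 kcal/mol barrier in electronic energy above the minimum at the reactant end of the path at B3LYP-D3(BJ)/def2-SVP in the gas phase. A second functional on the same structures returns a 39.6 kcal/mol barrier in electronic energy above the minimum at the reactant end of the path at M06-2X/def2-TZVP//B3LYP-D3(BJ)/def2-SVP in the gas phase. The value I will quote for this step is a 38.0 kcal/mol barrier in electronic energy above the minimum at the reactant end of the path at ωB97M-V/def2-TZVP//B3LYP-D3(BJ)/def2-SVP in the gas phase. For the height of the climb, the blind forecast of 28.0 kcal/mol for the barrier in electronic energy above the minimum at the reactant end of the path at ωB97M-V/def2-TZVP//B3LYP-D3(BJ)/def2-SVP in the gas phase lies 10.0 kcal/mol under the calculated value.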